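Notes to self on this step. The forecaster could see the structures, the bonds that change, the level, the medium and what was asked, and could see no number from the calculation.

The reaction as drawn: `COc1ccc(/[CH:6]=[CH:5]/[CH2:3][Se@@:8](C)=[O:4])cc1>>COc1ccc([C@H:6]([CH:5]=[CH2:3])[O:4][Se:8]C)cc1`.

As drawn, from left to right, this step is a [2,3]-sigmatropic rearrangement of an allylic sulfoxide or selenoxide (the Mislow-Evans type).

Reading the drawing: Se8 carries a methyl group and O4, and it is bound to C3, the methylene end of the chain. C3 is joined to C5, C5 is double-bonded to C6, and C6 bears the ring with the para methoxy group. In the product, O4 sits on C6 and still holds Se8, and the chain ends in a vinyl group. So C6-O4 forms and C3-Se8 breaks in the same step, C5-C3 rises to a double bond, C6-C5 drops to a single bond, and Se8-O4 drops to a single bond. The reacting atoms form a ring of five atoms at the transition state: C3, C5, C6, O4 and Se8.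

From the structures alone the forecaster argued that a long and weak carbon-selenium bond and a polarized selenium-oxygen bond should make the shift easy. The forecaster reasoned that the para methoxy group should stabilise the polarization around C6. The forecaster expected the step to be clearly downhill, with a strong oxygen-selenium single bond in the product. A downhill and electronically assisted step should reach its transition state before the bonds have changed much, so the forecaster judged that transition state to be early. The barrier should then be low. The forecaster expected C3-Se8 to be stretched only moderately from its normal length, and C6-O4 should still be long.

On to the calculation. For the energies, unless something else is named, barriers are counted from the reactant at its lowest located minimum and given in electronic energy with zero-point energy, in the gas phase, at PBE0-D3(BJ)/def2-TZVP//B3LYP-D3(BJ)/def2-SVP. For the step as a whole, the calculation has a reaction energy that comes to -4.7 kcal/mol in electronic energy with zero-point energy between the reactant and the product, each at its lowest located minimum at PBE0-D3(BJ)/def2-TZVP//B3LYP-D3(BJ)/def2-SVP in the gas phase.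

Two continuum media come in next. Going from the gas phase to the SMD (solvation model based on density) continuum model of toluene at B3LYP-D3(BJ)/def2-SVP, in electronic energy, raises the barrier, counted from the reactant at its lowest located minimum, by 1.8 kcal/mol. Going from the gas phase to the SMD (solvation model based on density) continuum model of acetonitrile at B3LYP-D3(BJ)/def2-SVP, in electronic energy, raises the barrier, counted from the reactant at its lowest located minimum, by 3.0 kcal/mol.

Now the barrier itself. Keeping the structures of the saddle point and of the minima on both sides as B3LYP-D3(BJ)/def2-SVP gave them, the barrier in electronic energy with zero-point energy above the reactant at its lowest located minimum in the gas phase is 8.5 kcal/mol at B3LYP-D3(BJ)/def2-SVP, 9.1 kcal/mol at B3LYP-D3(BJ)/6-31G(d), 11.1 kcal/mol at B3LYP-D3(BJ)/def2-TZVP, 15.5 kcal/mol at M06-2X/6-31G(d) and 15.2 kcal/mol at PBE0-D3(BJ)/def2-TZVP. The blind forecast of 11.0 kcal/mol for the barrier in electronic energy with zero-point energy above the reactant at its lowest located minimum at PBE0-D3(BJ)/def2-TZVP//B3LYP-D3(BJ)/def2-SVP in the gas phase lies 4.2 kcal/mol under the calculated value.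

Now the geometry of the saddle point. The breaking bond sits at a C3-Se8 distance of 2.04 Å at the reactant end of the path and then reaches a C3-Se8 distance of 2.60 Å at the transition state. The forecast of 2.30 Å for C3-Se8 is 0.30 Å shorter than the calculated value.

For the forming bond, the path runs to a C6-O4 distance of 1.43 Å at the product end of the path, and its saddle point shows a C6-O4 distance of 2.17 Å at the transition state. The forecast of 2.15 Å for C6-O4 is 0.02 Å shorter than the calculated value and counts as a hit.

Next, the electronic side. The charges are IAO charges and the bond orders are of Wiberg's kind, in the IAO basis, at B3LYP-D3(BJ)/def2-SVP. At selenium the calculation has a charge of 1.08 e on Se8 at the reactant end of the path, then a charge of 0.72 e on Se8 at the transition state. Its oxygen has a charge of -0.87 e on O4 at the reactant end of the path, then a charge of -0.73 e on O4 at the transition state. On the methylene end stands a charge of -0.39 e on C3 at the reactant end of the path, then a charge of -0.28 e on C3 at the transition state. On the ring-bearing carbon stands a charge of -0.12 e on C6 at the reactant end of the path, then a charge of -0.03 e on C6 at the transition state.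

The two drawn bonds carry a bond order of 0.28 for C6-O4 and a bond order of 0.35 for C3-Se8. Around the ring of reacting atoms stand a bond order of 1.49 for C5-C3, a bond order of 1.41 for C6-C5 and a bond order of 1.17 for Se8-O4.

How far has each bond come? C6-O4 has covered 28% of the way to its product bond order, and C3-Se8 has covered 56% of the way to its product bond order. C3-Se8 is further along than C6-O4 at the transition state. On average the two forming and breaking bonds stand at 42% of their change in bond order at the transition state. The blind forecast that the transition state would be early does not hold: the transition state is central.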